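The first partner is `CC[C:4](C)=[C:7]=O`. Its terminal carbon C4 carries an ethyl group and a methyl group, and C4 is doubly bonded to C7, which in turn is doubly bonded to oxygen. The second partner is `[CH:3]1=[CH:5]CC1`, a ring of four carbons in which C3 and C5 share the double bond and each bears one hydrogen.

Which bonds must change to reach `CC[C@:4]1(C)[C:7](=O)[C@@H:5]2CC[C@@H:3]21`? C4-C3 forms and C7-C5 forms. The C4-C7 link drops to a single bond, and so does C5-C3. In the product a new four-membered ring is fused to the old one, and the carbonyl group stays on C7.

What would one expect from these structures alone? The forecaster reasoned that C7 should be the electrophilic site, since it lies between the oxygen and the second cumulated double bond. It expected the double bond of the ring to attack there at the outset, so that C7-C5 would change before C4-C3. The forecaster thought that C4 would be shielded by its two alkyl groups and would be the poorer electrophile. It therefore expected one saddle point but a path in two stages, with ring closure to come behind the saddle point. The forecaster argued that one bond would be largely made and the other scarcely started at the top, so the transition state should be central in overall progress. For the barrier, the forecaster reasoned that the alkyl groups and the small ring would help, but that an uncatalysed addition to a plain alkene should still cost a good deal.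

Two conventions come next. On the energies, unless something else is named, an energy here is an electronic energy at B3LYP-D3(BJ)/def2-SVP in the gas phase, and a barrier is counted from the complex of the two partners. On the bonds, bond orders are Wiberg bond orders in the IAO basis.

Where do the four reacting carbons stand near the reactant end of the path? In the calculation, at 1% of the stretch of the path in which the bonds change the electronic energy at B3LYP-D3(BJ)/def2-SVP in the gas phase is 10.2 kcal/mol above the complex of the two partners, with C4-C3 at 2.98 Å (bond order 0.01), C7-C5 at 2.47 Å (0.09).

How high is the top of the climb? The path's own summit amounts to a barrier in electronic energy above the complex of the two partners at B3LYP-D3(BJ)/def2-SVP in the gas phase that comes to 19.3 kcal/mol. A single-point energy on the same geometries leads to a barrier in electronic energy above the complex of the two partners at ωB97M-V/def2-TZVP//B3LYP-D3(BJ)/def2-SVP in the gas phase that comes to 22.6 kcal/mol. On the height, the blind forecast of 23.0 kcal/mol for the barrier in electronic energy above the complex of the two partners at B3LYP-D3(BJ)/def2-SVP in the gas phase came out 3.7 kcal/mol too high.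

Where along the bond changes does that summit lie? The blind forecast that the transition state would be central does not hold: judged by how far the bond changes have come, the transition state is early.

Beyond the summit the thing to watch is the pair of new bonds, and the distance between C4 and C3 in particular. Toward the product end, at 74% of the stretch of the path in which the bonds change the electronic energy at B3LYP-D3(BJ)/def2-SVP in the gas phase is 8.4 kcal/mol above the complex of the two partners, with C4-C3 at 2.06 Å (bond order 0.66), C7-C5 at 1.54 Å (0.90).

Which of the two new bonds goes ahead of the other? As for the sequence, the blind forecast that C7-C5 would change before C4-C3 along the path holds: along the path C7-C5 changes before C4-C3.

Does the path fall into separate parts? Regarding its shape, the forecast that the path would run in two stages does not hold: along the path the bonds change in one stage.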